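In `C=C[N:9]=[N+:1]=[N-:5].CN(C)[C:6]#[C:7]C>>C=C[n:9]1[n:1][n:5][c:7](C)[c:6]1N(C)C`, a vinyl group sits on N9, one end of the azide chain of N9, N1 and N5. The central atom N1 carries the formal positive charge, and the other end, N5, carries the formal negative charge and bears no substituent. In the alkyne, a dimethylamino group sits on C6 and a methyl group on C7, and each carbon of the triple bond bears one substituent. The step drawn here, read from left to right, is a 1,3-dipolar cycloaddition of an azide to an alkyne. Two bonds form between the molecules: N9-C6 joins the vinyl-bearing nitrogen to the amino-bearing carbon, and N5-C7 joins the unsubstituted nitrogen to the methyl-bearing carbon. The N1-N5 bond, drawn double in the azide, and the C6-C7 triple bond of the alkyne become bonds of a new five-membered ring of three nitrogens and two carbons. In the product, N9 bears the vinyl group, N1 and C6, while N5 is bonded to N1 and C7, and the formal charges of the azide are gone. Counted from the complex of the two partners: electronic energies, gas phase, geometries from B3LYP-D3(BJ)/def2-SVP throughout. This step's barrier reads 13.0 kcal/mol at B3LYP-D3(BJ)/def2-SVP and 14.6 kcal/mol at B3LYP-D3(BJ)/def2-TZVP, a move by +1.6 kcal/mol. In its class 93 steps are computed alike, median move +1.9 kcal/mol; eight of ten moves range from +1.3 kcal/mol to +2.4 kcal/mol: this step lies inside that span. Take the barrier at B3LYP-D3(BJ)/def2-SVP of a next step computed alike and add the median of its class; the barrier at B3LYP-D3(BJ)/def2-TZVP should lie within 0.6 kcal/mol of that: among the steps counted the allowance covered eight of ten or more. Before anything is added, this step's two barriers stand 1.6 kcal/mol apart; the sum with the median, 14.9 kcal/mol, is 0.3 kcal/mol off, within the allowance. This step is one of the 93 steps counted.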